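`C/[CH:4]=[CH:3]\N.C/[N:5]=[CH:9]/C`

How do these two molecules join, and what margin belongs on the barrier of a step like this one?

Begin with the ring of four reacting atoms at the saddle point, C3, C4, C9 and N5, where the bonds of this step change. The reaction as drawn is `C/[CH:4]=[CH:3]\N.C/[N:5]=[CH:9]/C>>C[N:5]1[CH:3](N)[CH:4](C)[CH:9]1C`. The bonds that change in this step: a carbon-carbon bond forms, a carbon-nitrogen bond forms, a carbon-carbon double bond becomes a single bond and a carbon-nitrogen double bond becomes a single bond; the members of its class, steps that start from two molecules, drawn from a public data set and recomputed here, share this pattern. In the steps of one class the same bonds change and the same ones share an atom; the members have at most 10 non-hydrogen atoms.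

Take the two molecules in turn. The enamine `C/[CH:4]=[CH:3]\N` has its double bond between C3 and C4. C3 carries an amino group and one hydrogen, and C4 carries a methyl group and one hydrogen; the amino and methyl groups are drawn on the same side of that double bond. The imine `C/[N:5]=[CH:9]/C` has its double bond between N5 and C9. N5 carries a methyl group, and C9 carries a methyl group and one hydrogen; these two methyl groups are drawn on opposite sides of the double bond.

Now pair the ends. The imine carbon C9 bonds to C4, the enamine carbon with the methyl group, and C9-C4 forms. N5 bonds to C3, the carbon with the amino group, and N5-C3 forms. C3-C4 drops to a single bond, and C9-N5 drops to a single bond. The product `C[CH:4]1[CH:9](C)[N:5](C)[CH:3]1N` is an azetidine, a saturated four-membered ring: N5 now bears three carbons, C3 two nitrogens and a carbon, C4 three carbons, and C9 two carbons and a nitrogen.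

The two barriers are taken from the separated molecules; one level serves throughout, B3LYP-D3(BJ)/def2-SVP, for geometries and harmonic frequencies too; free energies are for ideal gases at 1 atm each, 298.15 K; in this class two molecules meet at the saddle point. Three terms lead from the electronic barrier to the free energy of activation: zero-point energy, thermal enthalpy, and minus the temperature times the entropy, each as a change. The electronic barrier of this step, 50.1 kcal/mol, becomes 64.2 kcal/mol in free energy: the correction amounts to +14.1 kcal/mol. The entropy term alone comes to +14.2 kcal/mol: at the saddle point two molecules move as one unit, and free motion has turned into vibration. In the 82 steps counted for this class the median correction is +13.4 kcal/mol, four in five from +12.1 kcal/mol to +14.4 kcal/mol; this step's correction lies inside that range. A margin of 1.3 kcal/mol around the electronic barrier plus 13.4 kcal/mol took in at least four in five of these steps: keep it for a further step. Tried on this step: 50.1 kcal/mol and 13.4 kcal/mol add up to 63.5 kcal/mol; the calculation gives 64.2 kcal/mol: 0.7 kcal/mol off, inside the margin.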